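`[cH:11]1[cH:1][n:9][n:7][cH:5][n:2]1.C1CC([CH:10]=[CH2:4])C1`

I start with what sits on the reacting atoms. C10 carries the cyclobutyl ring. C4 is a bare methylene end. In the six-membered ring, C5 stands between N2 and N7. C1 stands between N9 and C11. That is all I can read from the neighbours, so I write the step down.

The step as drawn is `[cH:11]1[cH:1][n:9][n:7][cH:5][n:2]1.C1CC([CH:10]=[CH2:4])C1>>C1CC([C@H:10]2[C@H:5]3[N:7]=[N:9][C@H:1]([CH:11]=[N:2]3)[CH2:4]2)C1`.

As drawn, from left to right, this step is a Diels-Alder reaction of an azine with an alkene or allene.

Now the bonds. Two bonds form, C1-C4 and C5-C10. In the drawn product C4 is a methylene bridge between C1 and C10. N7 and N9 bridge C5 and C1 on one side. C11 and N2 bridge them on the other. N9-N7 is drawn as a double bond there, and so is C11-N2. C4-C10 drops to a single bond.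

What would one expect from these structures? The forecaster reasoned that the three ring nitrogens would make the ring strongly electron-deficient. It reasoned that an alkene with only an alkyl group would not be especially activated. The forecaster guessed its barrier from those two points. It mistook C5 for the most electrophilic ring carbon, which in this triazine is C11, where nucleophiles usually add. It expected C5-C10 to change before C1-C4. It expected one transition state and no intermediate. It expected the path to run in one stage. It expected that transition state to be central.

I commit to following the path now. Unless something else is named, an energy here is an electronic energy at B3LYP-D3(BJ)/def2-SVP in the gas phase and a barrier is counted from the complex of the two partners. By bond order is meant the Wiberg bond order in the IAO basis, by charge the IAO charge.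

I watch C1-C4 and C5-C10. Once 24% of the stretch of the path in which the bonds change lies behind, the electronic energy at B3LYP-D3(BJ)/def2-SVP in the gas phase has come to 14.0 kcal/mol above the complex of the two partners; C1-C4 measures 2.42 Å (bond order 0.13), C5-C10 measures 2.45 Å (0.12).

Where does the transition state lie? The transition state comes at 54% of the stretch of the path in which the bonds change.

How high does it stand? The calculation gives a 22.4 kcal/mol barrier in electronic energy above the complex of the two partners at ωB97M-V/def2-TZVP//B3LYP-D3(BJ)/def2-SVP in the gas phase. Beside that stands a 20.4 kcal/mol barrier in electronic energy above the complex of the two partners at B3LYP-D3(BJ)/def2-SVP in the gas phase. The blind forecast of 27.0 kcal/mol for the barrier in electronic energy above the complex of the two partners at B3LYP-D3(BJ)/def2-SVP in the gas phase lies 6.6 kcal/mol over the calculated value.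

Now its position. The blind forecast that the transition state would be central holds: at the transition state the two forming bonds stand, on average, at 42% of their change in bond order; under 40% counts as early and over 60% as late, so it is central; the per cent of the stretch measures something else, the place on the way.

Do C1-C4 and C5-C10 change together or one after the other? C1-C4 and C5-C10 are about equally far along at the transition state. C1-C4 reaches half of its change at 57% of the stretch of the path in which the bonds change, and C5-C10 reaches half of its change at 61% of that stretch. The blind forecast that C5-C10 would change before C1-C4 along the path stays open: the calculation does not settle it.

Next, the shape of the whole path. The forecast that the path would run in one stage holds: the path runs in one stage.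

I go on to the far side and check C1-C4 and C5-C10 again. Once 100% of the stretch of the path in which the bonds change lies behind, the electronic energy at B3LYP-D3(BJ)/def2-SVP in the gas phase has come to 5.3 kcal/mol below the complex of the two partners; C1-C4 measures 1.63 Å (bond order 0.91), C5-C10 measures 1.69 Å (0.87).

From the point at 100% of that stretch the energy has 5.7 kcal/mol yet to fall to the minimum at the product end of the path. For the whole step I note a reaction energy of -11.0 kcal/mol in electronic energy between the minima at the two ends of the path at B3LYP-D3(BJ)/def2-SVP in the gas phase. On the same geometries the more reliable ωB97M-V/def2-TZVP gives this step a reaction energy of -16.2 kcal/mol.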